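Which bonds have to be made and broken between the named atoms of `Br[C:7]#[CH:3].C[BH:2]C>>C[B:2](C)[C:7](Br)=[CH2:3]`? As drawn, from left to right, this step is a hydroboration of an alkyne by a free monomeric borane, boron and hydrogen adding to one side over four centres. On the left you have two molecules. The first, `[CH:3]#[C:7]Br`, is bromoethyne, an alkyne with a bromine on C7 and a hydrogen on C3. The second, `C[BH:2]C`, is dimethylborane, whose boron B2 bears two methyl groups and H2. On the right you have one molecule, the alkene `[CH2:3]=[C:7](Br)[B:2](C)C`. What is new on that side? C7-B2 forms, linking boron to the alkyne carbon that carries the bromine, and C3-H2 forms at the other alkyne carbon. What is gone? B2-H2 breaks, and C7-C3 drops from a triple to a double bond. What do you find at the two alkene carbons? C7 bears both B2 and the bromine, and C3 is a methylene end with the former H2 and its own hydrogen. The class is one in which two molecules become one; both reaction energies are taken between the separate, relaxed molecules of the two sides, the reactant side's energy being taken off the product side's; energies, geometries and harmonic frequencies alike come from B3LYP-D3(BJ)/def2-SVP, gas phase. For this step the calculation gives a reaction energy of -63.3 kcal/mol in electronic energy and of -59.2 kcal/mol with zero-point energy: its correction is +4.1 kcal/mol. Zero-point energy is what vibrations hold even at absolute zero; where two molecules join, part of their translation and rotation turns into new vibrations, which add to the product side's zero-point energy. Taking every class together, over 22,029 computed steps in which two molecules become one, none larger than 28 non-hydrogen atoms, the corrections centre on a median of +4.5 kcal/mol, with four in five between +3.4 kcal/mol and +5.6 kcal/mol; so a step of no known class is estimated by its electronic reaction energy plus 4.5 kcal/mol, with 1.1 kcal/mol as the margin. That margin comes from the classes counted, most of them cycloadditions, and holds less often outside them. For the 104 steps counted in this class alone the correction has a median of +4.4 kcal/mol and spans +3.8 kcal/mol to +4.6 kcal/mol in four cases of five; this step lies inside that range. The finer rule puts the reaction energy with zero-point energy of a further step of the class at its electronic reaction energy plus 4.4 kcal/mol, margin 0.6 kcal/mol, that range's farthest reach from its median; both margins are on the correction between the two kinds of energy, neither on the level's own error. Here the rule by the count of molecules yields -58.8 kcal/mol and the calculation -59.2 kcal/mol: a gap of 0.4 kcal/mol, inside that rule's margin of 1.1 kcal/mol. The class's rule on this step: -63.3 kcal/mol plus 4.4 kcal/mol gives -58.9 kcal/mol, 0.3 kcal/mol from the computed -59.2 kcal/mol, inside the class's margin of 0.6 kcal/mol; of the two the class's rule lands nearer.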